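`[Cl:4][C:8][Cl:9].CCOC(=O)C(C)(C)[C:3]#[CH:5]>>CCOC(=O)C(C)(C)[C:3]1=[CH:5][C:8]1([Cl:4])[Cl:9]`

`[Cl:4][C:8][Cl:9].CC(C)(c1ccc(Br)cc1)[C:3]#[CH:5]>>CC(C)(c1ccc(Br)cc1)[C:3]1=[CH:5][C:8]1([Cl:4])[Cl:9]`

Taken from left to right as drawn, the one reaction is an addition of a singlet carbene to an alkyne (a cyclopropene forms) and so is the other.

The ethoxycarbonyl member and the 4-bromophenyl member start from the same carbene on the left-hand side: one carbon, C8, carrying two chlorines, Cl4 and Cl9. Its partner in each case is a terminal alkyne, with C3 triple-bonded to C5 and a hydrogen on C5. C3 is attached to a carbon that bears two methyl groups. The right-hand side of each reaction is a single molecule, a cyclopropene: a three-membered carbon ring with a double bond in it. The ring atoms are C3, C5 and C8. Two bonds stand on the right-hand side that the left-hand side lacks, the new bonds C8-C5 and C8-C3. No bond is gone outright; the C5-C3 triple bond of the left-hand side is drawn as a double bond on the right-hand side.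

The one changed group hangs on the carbon with the two methyl groups. In the ethoxycarbonyl member that carbon bears an ester group, attached through its carbonyl carbon. In the 4-bromophenyl member it bears a benzene ring with the bromine opposite the point of attachment. On both sides of each reaction, that carbon stands between the changed group and C3. The group therefore sits on no atom whose bonds change, but on an atom next to one.

One definition serves both members: right-hand side less left-hand side, taken between the separate, relaxed molecules of the two sides; at neither level is a structure relaxed again: reactants and products stand as optimised at B3LYP-D3(BJ)/def2-SVP; two reaction energies within 1.0 kcal/mol of each other are too close to call; otherwise the more negative one is named as the lower; the four reaction energies are electronic energies, computed for the gas phase.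

The reaction energies at B3LYP/def2-SVP are -67.9 kcal/mol (the ethoxycarbonyl member) and -66.6 kcal/mol (the 4-bromophenyl member): the ethoxycarbonyl member is lower in reaction energy by 1.3 kcal/mol.

At B3LYP-D3(BJ)/def2-SVP the reaction energy of the ethoxycarbonyl member is -75.3 kcal/mol and that of the 4-bromophenyl member -74.1 kcal/mol; the two differ by 1.2 kcal/mol, with the ethoxycarbonyl member the lower.

The difference, the 4-bromophenyl member's reaction energy less the ethoxycarbonyl member's, is what a formal exchange would cost or give: the 4-bromophenyl member's reaction forwards together with the ethoxycarbonyl member's backwards.

As the level changes, the ethoxycarbonyl member's reaction energy shifts by -7.4 kcal/mol, the 4-bromophenyl member's by -7.5 kcal/mol; the difference was +1.3 kcal/mol and becomes +1.2 kcal/mol: a change of 0.1 kcal/mol.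

The count for this class covers 177 pairs built from 135 reactions: a pair's difference changes by a median of 0.4 kcal/mol, against 4.7 kcal/mol for a reaction energy alone, both as sizes; in eight pairs out of ten the change is 1.0 kcal/mol or less; a lower member can be named at B3LYP/def2-SVP in 55 pairs: at B3LYP-D3(BJ)/def2-SVP the same member is lower in 42, the other in 1, and the call is too close in 12; this pair is part of that count.

If the pair is a new one of this class, take the difference as it stands at B3LYP/def2-SVP and use that value at B3LYP-D3(BJ)/def2-SVP: eight pairs out of ten stay within 1.0 kcal/mol; the ranking is kept in 42 of 55 ranked pairs; the 0.4 kcal/mol of a difference compares with 4.7 kcal/mol for a reaction energy on its own: at least double; whether either level is right in itself, these counts do not say.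

Carried over unchanged, this pair's difference would be off by 0.1 kcal/mol, within the 1.0 kcal/mol allowed; at B3LYP/def2-SVP as at B3LYP-D3(BJ)/def2-SVP, the lower reaction energy belongs to the ethoxycarbonyl member.

How often such an estimate holds was counted on some computed cases of the class; for further cases it may hold less often.

B3LYP-D3(BJ)/def2-SVP puts the reaction energies too low: on the same geometries ωB97M-V/def2-TZVP gives -68.6 kcal/mol for the ethoxycarbonyl member and -67.9 kcal/mol for the 4-bromophenyl member.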